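`CCC(=O)[C@H:1]1[CH2:2][C:3](C(F)(F)F)=[N:9]1>>CCC(=O)/[CH:1]=[N:9]/[C:3](C(F)(F)F)=[CH2:2]`

`FC(F)(F)[C:3]1=[N:9][C@H:1](c2ncco2)[CH2:2]1>>FC(F)(F)[C:3](/[N:9]=[CH:1]/c1ncco1)=[CH2:2]`

One class holds both reactions shown: taken from left to right as drawn, either one is a four-electron ring opening of a 1-azetine.

On the left-hand side of both the propanoyl member and the oxazol-2-yl member stands a four-membered ring of three carbons and one nitrogen, with a trifluoromethyl group on it. Going round that ring, you read C1, C2, C3 and N9: C3 carries the trifluoromethyl group, C2 is a methylene, and C1 carries one hydrogen and the group that differs. On the right-hand side of each stands an open chain, with its atoms in the order C2, C3, N9, C1 and a methylene end at C2. The bond that is gone is C2-C1, a single bond on the left. C2-C3 is single on the left and double on the right. N9-C1 is also single on the left and double on the right. C3-N9 is double on the left and single on the right. The one group that is changed stands on C1: a propanoyl group, joined through its carbonyl carbon, in the propanoyl member, and an oxazole ring, joined through the ring carbon between its oxygen and nitrogen, in the oxazol-2-yl member. On the left, C1 is one end of the bond that is gone. On the right, the group stands on C1 again, at the carbon end of the double bond to N9.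

What is compared throughout is the electronic reaction energy in the gas phase; the structures of reactants and products were optimised once, at B3LYP-D3(BJ)/def2-SVP, and both levels use them; two reaction energies within 1.0 kcal/mol of each other are too close to call; otherwise the more negative one is named as the lower; right-hand side less left-hand side, taken between the reactant and the product, each at its lowest located minimum: that is either member's reaction energy.

The propanoyl member has a reaction energy of -6.7 kcal/mol at M06-2X/def2-TZVP, the oxazol-2-yl member one of -8.3 kcal/mol, so that the oxazol-2-yl member lies 1.6 kcal/mol lower.

The propanoyl member's reaction energy at ωB97M-V/def2-TZVP amounts to -4.0 kcal/mol, the oxazol-2-yl member's to -5.1 kcal/mol: a difference of 1.1 kcal/mol, and the oxazol-2-yl member lies lower.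

The oxazol-2-yl member's reaction energy less the propanoyl member's equals the energy of an exchange on paper, in which the oxazol-2-yl member's reaction runs forwards and the propanoyl member's backwards.

As the level changes, the propanoyl member's reaction energy shifts by +2.7 kcal/mol, the oxazol-2-yl member's by +3.2 kcal/mol; the difference between the two changes by 0.5 kcal/mol, from -1.6 kcal/mol to -1.1 kcal/mol.

Within the class (399 counted pairs from 336 reactions), 0.2 kcal/mol is the median size of a difference's change, 2.1 kcal/mol that of a reaction energy's shift; in eight pairs out of ten the change is 0.6 kcal/mol or less; 296 pairs can be ranked at M06-2X/def2-TZVP, and at ωB97M-V/def2-TZVP the ranking is unchanged in 273, reversed in none and lost, as too close, in 23; this pair is one of the pairs counted for the class.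

For one more pair from the class, the difference at M06-2X/def2-TZVP serves as the estimate at ωB97M-V/def2-TZVP, to within 0.6 kcal/mol eight times out of ten; the lower member stays the lower in 273 of 296 pairs that can be ranked; one reaction energy alone shifts by 2.1 kcal/mol in the median, at least double the 0.2 kcal/mol of a difference; the counts compare one setting with the other and give no verdict on either level.

This pair's own difference changes by 0.5 kcal/mol between the two settings, within the rule's 0.6 kcal/mol; the oxazol-2-yl member stays the lower member, at M06-2X/def2-TZVP and at ωB97M-V/def2-TZVP.

How often such an estimate holds was counted on some computed cases of the class; for further cases it may hold less often.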